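In `[CH:9]#[N+:3][NH-:7]` the reacting ends are C9, which carries one hydrogen and a triple bond to the central N3, and N7, which carries one hydrogen and a formal negative charge; N3 bears a formal positive charge. In `C=CCN1C(=O)[CH:2]=[CH:5]C1=O` the reacting atoms are C2 and C5, joined by a double bond; each carries one hydrogen and a carbonyl carbon of a five-membered imide ring, whose nitrogen bears an allyl group. The product side is `C=CCN1C(=O)[C@H:2]2[CH:9]=[N:3][NH:7][C@H:5]2C1=O`. The step drawn here, read from left to right, is a 1,3-dipolar cycloaddition of a nitrile imine to an alkene. In the product, C9-C2 and N7-C5 are new bonds, and they close a ring of five atoms: C2, C9, N3, N7 and C5. This ring shares C2-C5 with the imide ring, and the product is a fused bicycle. C2-C5 drops to a single bond. C9-N3, drawn triple on the reactant side, is drawn double on the product side. N7 is bonded to N3, C5 and one hydrogen, and the product carries no formal charges. C2 and C5 are drawn as stereocentres. The comparison is of electronic energies in the gas phase; one set of geometries, optimised at B3LYP-D3(BJ)/def2-SVP, serves both levels; reaction energies are differences between the separate, relaxed molecules of the two sides. This step's reaction energy is -60.0 kcal/mol at B3LYP/def2-SVP and -65.6 kcal/mol at B3LYP-D3(BJ)/def2-SVP; the shift is -5.6 kcal/mol. Among the 323 steps counted for this class, the median shift is -7.1 kcal/mol and eight of ten fall between -9.2 kcal/mol and -5.6 kcal/mol; among those counted, this step lies at the upper end of that span. Given a further step of the class, the class's rule gives its reaction energy at B3LYP-D3(BJ)/def2-SVP as the one at B3LYP/def2-SVP less 7.1 kcal/mol, give or take 2.1 kcal/mol, that span's farthest reach from its median; the margin tells how well the one level can stand in for the other in this class, not how accurate either is. On this step: -60.0 kcal/mol less 7.1 kcal/mol gives -67.1 kcal/mol; at B3LYP-D3(BJ)/def2-SVP the calculation gives -65.6 kcal/mol; 1.5 kcal/mol apart, inside the margin.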